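Notes to self on the ring opening of a four-membered ketone by ammonia, written so that I can redo the estimate later with nothing but the drawings.

What the forecaster could see: the structures, the list of bonds that change, and the level and medium. What it could not see: any number from the calculation. The whole step is `CC1C[CH:6](C)[C:8]1=O.[NH3:1]>>CC(C[CH2:6]C)[C:8](=O)[NH2:1]`. The ketone `CC1C[CH:6](C)[C:8]1=O` has a ring of four carbons, and the carbonyl carbon C8 is bonded to the methyl-bearing ring carbon C6. Ammonia brings N1 and H1. Between the reactants and the product `C[CH2:6]CC(C)[C:8]([NH2:1])=O`, C8-N1 forms and C6-H1 forms, while N1-H1 breaks and C6-C8 breaks. The four reacting atoms make a ring of four at the transition state, and the product side is one open-chain amide.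

Now the forecast. The forecaster reasoned that moving a hydrogen from nitrogen to carbon inside a four-atom ring should be costly. It thought the hydrogen would have to bridge two atoms that are held apart, and it expected poor overlap in so small a ring. The forecaster argued that opening the small ring and making an amide should release energy, and it expected this to bring the barrier below that of an ordinary ketone. The forecaster held that ammonia would attack C8 only weakly. It expected C6-C8 to be stretched yet still partly intact at the saddle point. It expected C6-H1 to be partly made there. The forecaster judged that the driving force would pull the saddle point toward the reactants, and it thought the need to stretch the carbon-carbon bond would push the other way. Weighing both, the forecaster concluded that the transition state would be central.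

Next, the geometry. At the saddle point the calculation gives 1.75 Å for C6-H1 and 1.64 Å for C8-N1 and 1.11 Å for N1-H1 and 2.27 Å for C6-C8 at the transition state.

To say how much of each bond is there I need a definition: bond orders are Wiberg bond orders in the IAO basis and charges are IAO charges, at B3LYP-D3(BJ)/def2-SVP on the data set's geometries. The calculation gives C6-C8 with a bond order of 0.31 at the transition state and C6-H1 with a bond order of 0.18. For the two bonds at nitrogen it gives C8-N1 with a bond order of 0.71 and N1-H1 with a bond order of 0.65. On how far each bond at C6 has come: C6-C8 has made 68% of its change in bond order, and C6-H1 has made 19% of its change in bond order. On the pair at C6: C6-C8 is further along than C6-H1 at the transition state. For the bonds at N1: C8-N1 has made 59% of its change in bond order at the transition state, and N1-H1 has made 31% of its change in bond order. Over the whole set, on average the four forming and breaking bonds stand at 44% of their change in bond order. The calculation also gives a synchronicity of 0.71 at the transition state.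

The charges at the saddle point are worth keeping beside this. The calculation puts -0.41 e on C6 at the transition state and 0.42 e on C8. On the ammonia atoms it puts -0.46 e on N1 and 0.29 e on H1.

Now the energies, with the convention up front: unless something else is named, an energy here is an electronic energy at B3LYP-D3/TZVP in the gas phase, and a barrier is counted from the separate reactants, each as the data set optimised it on its own. The energies are the RGD1 data set's own, at B3LYP-D3/TZVP; the set assigned the saddle point to this reaction with a trained classifier and reports no path followed from it at a DFT level; bond orders and charges are ours, at B3LYP-D3(BJ)/def2-SVP on the data set's geometries. For the forward step the calculation gives a 53.9 kcal/mol barrier in electronic energy at B3LYP-D3/TZVP in the gas phase (above the separate reactants, each as the data set optimised it on its own). For the balance between the two sides it gives a reaction energy of -36.9 kcal/mol in electronic energy at B3LYP-D3/TZVP in the gas phase (between the molecules of the two sides, each as the data set optimised it on its own). For the way back it gives a reverse barrier of 90.7 kcal/mol in electronic energy at B3LYP-D3/TZVP in the gas phase (above the product as the data set optimised it on its own).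

Verdicts, item by item. On the height: the blind forecast of 47.0 kcal/mol for the barrier in electronic energy at B3LYP-D3/TZVP in the gas phase (above the separate reactants, each as the data set optimised it on its own) came out 6.9 kcal/mol too low. On the ring bond that opens: the blind forecast of 2.05 Å for C6-C8 at the transition state came out 0.22 Å too short. On the new bond to hydrogen: the forecast of 1.55 Å for C6-H1 came out 0.20 Å too short. On where the saddle point sits: the blind forecast that the transition state would be central holds: the saddle point is central.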